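`O=[C:7]([CH:1]=[N+:9]=[N-:6])[CH2:2]CBr`

Start at the carbonyl carbon C7. As drawn it carries three neighbours: the oxygen, the carbon C1 and the carbon C2. C1 holds one hydrogen and the diazo group, whose inner nitrogen N9 bears the formal plus charge and whose outer nitrogen N6 bears the formal minus charge. C2 is a methylene group, and its other carbon neighbour carries the bromine. The carbon-bromine bond stands the same on both sides of the reaction.

The step as drawn runs `O=[C:7]([CH:1]=[N+:9]=[N-:6])[CH2:2]CBr>>[N:6]#[N:9].O=[C:7]=[CH:1][CH2:2]CBr`. The step drawn here, read from left to right, is a Wolff rearrangement.

Setting the two sides against each other shows what has to happen. C1-N9 breaks, and N9 and N6 leave as a molecule of their own, joined by a triple bond. C2-C7 breaks and C2-C1 forms, so the methylene carbon C2, with the bromine-bearing carbon on it, passes from C7 to C1. C7-C1 rises to a double bond, and C7 keeps its oxygen. That makes two bonds that break and one that forms, all around the three carbons and N9.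

Two questions are open. Where on the path does the transition state lie? And do the three bonds change together or one after the other?

To follow them, numbers are needed for the atoms named above. What follows is electronic energy at B3LYP-D3(BJ)/def2-SVP in the gas phase wherever nothing else is named, with each barrier counted from the minimum at the reactant end of the path. The bond orders are of Wiberg's kind, in the IAO basis.

The place to begin is the distance of C2 from each of its two carbon partners, and the distance from C1 to N9. In the calculation, at 1% of the stretch of the path in which the bonds change the electronic energy at B3LYP-D3(BJ)/def2-SVP in the gas phase is 15.1 kcal/mol above the minimum at the reactant end of the path, with C2-C1 at 2.56 Å (bond order 0.01), C2-C7 at 1.55 Å (0.94), C1-N9 at 1.48 Å (1.17).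

The next thing to look for is the saddle point between the two ends of the path. Where does it stand? The transition state comes at 39% of the stretch of the path in which the bonds change, and judged by how far the bond changes have come, the transition state is central. How high does it stand? The path has a barrier in electronic energy above the minimum at the reactant end of the path at B3LYP-D3(BJ)/def2-SVP in the gas phase that comes to 44.4 kcal/mol, with a barrier in electronic energy above the minimum at the reactant end of the path at ωB97M-V/def2-TZVP//B3LYP-D3(BJ)/def2-SVP in the gas phase that comes to 34.4 kcal/mol beside it.

That leaves the sequence of the three bonds. Which of them leaves its starting value soonest? For the bond to nitrogen, C1-N9 is half changed at 18% of the stretch of the path in which the bonds change. For the two bonds at C2, C2-C1 is half changed at 64% of that stretch, and C2-C7 is half changed at 60% of that stretch. Set against the bonds at C2, along the path C1-N9 changes before C2-C1, and along the path C1-N9 changes before C2-C7.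

At the saddle point itself the same carbon-nitrogen bond can be held against the two carbon-carbon bonds. C1-N9 is further along than C2-C1 at the transition state, and at the transition state, C2-C7 is less advanced than C1-N9. Does the path divide into stages? The path runs in one stage.

A further place on the path is left to look at, toward the close of the stretch, with C2 between C7 and C1 and with N9 at its distance from C1. At 98% of the stretch of the path in which the bonds change the electronic energy at B3LYP-D3(BJ)/def2-SVP in the gas phase is 2.8 kcal/mol below the minimum at the reactant end of the path, with C2-C1 at 1.58 Å (bond order 0.89), C2-C7 at 2.14 Å (0.09), C1-N9 at 2.91 Å (0.00). The point at 98% of that stretch is not the path's end: its energy stands 20.9 kcal/mol above the minimum at the product end of the path. The step has a reaction energy of -23.7 kcal/mol in electronic energy between the minima at the two ends of the path at B3LYP-D3(BJ)/def2-SVP in the gas phase. With the geometries unchanged, a better level, ωB97M-V/def2-TZVP, gives this step a reaction energy of -33.9 kcal/mol.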